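Which atoms of methyl azide and of this alkyne end up bonded to each other?

Start with the groups at the reacting atoms in `C[N:1]=[N+:3]=[N-:7].CC(C)(C)C[C:5]#[CH:6]>>CC(C)(C)C[c:5]1[n:7][n:3][n:1](C)[cH:6]1`. A methyl group sits on N1, at one end of the azide's chain of three nitrogens, and N7 stands at the other end of that chain with no group on it. On the alkyne, a hydrogen sits on the terminal carbon C6, while C5 carries a methylene that bears a tert-butyl group.

The step drawn here, read from left to right, is a 1,3-dipolar cycloaddition of an azide to an alkyne.

On the left, the azide has a formal plus charge on N3 and a formal minus charge on N7, and the alkyne has the triple bond C6-C5. On the right stands one uncharged molecule with a five-membered ring of N1, N3, N7, C5 and C6. Two bonds form. N1-C6 joins the nitrogen bearing the methyl group to the carbon bearing the hydrogen, and N7-C5 joins the unsubstituted end of the azide to the carbon bearing the side chain. N1-N3, N3-N7 and C6-C5 are drawn as multiple bonds on the left and as ring bonds on the right, and none of the three is gone. In the ring, C6 stands between N1 and C5.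

Only the level of the energy changes: the geometries are those of B3LYP-D3(BJ)/def2-SVP; a reaction energy is the difference between the separate, relaxed molecules of the two sides; the comparison is of electronic energies in the gas phase.

This step's reaction energy reads -74.7 kcal/mol at B3LYP-D3(BJ)/def2-SVP and -66.6 kcal/mol at B3LYP-D3(BJ)/def2-TZVP, a shift of +8.1 kcal/mol.

For this class (427 counted steps), the median shift is +8.2 kcal/mol, with eight of ten between +7.1 kcal/mol and +9.3 kcal/mol; this step, one of those counted, lies inside that span.

With a further step of this class in hand, its reaction energy at B3LYP-D3(BJ)/def2-SVP plus 8.2 kcal/mol stands for the one at B3LYP-D3(BJ)/def2-TZVP, allowing 1.1 kcal/mol, that span's farthest reach from its median; what the margin covers is the shift's spread among the counted steps, not the error of either level.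

Applied to this step, the rule turns -74.7 kcal/mol into -66.5 kcal/mol (plus 8.2 kcal/mol); at B3LYP-D3(BJ)/def2-TZVP the calculation gives -66.6 kcal/mol; 0.1 kcal/mol apart, inside the margin.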